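`CO[C:8](C)=[C:4]=O.COC(=O)OC[CH:1]=[O:2]>>COC(=O)OC[C@@H:1]1[C@@:8](C)(OC)[C:4](=O)[O:2]1`

`C[C:8](Cl)=[C:4]=O.COC(=O)OC[CH:1]=[O:2]>>COC(=O)OC[C@@H:1]1[C@@:8](C)(Cl)[C:4](=O)[O:2]1`

As drawn, from left to right, either reaction is a [2+2] cycloaddition of a ketene with a carbonyl compound to a beta-lactone.

What stays the same in both: the aldehyde partner, with its carbonyl carbon C1 and carbonyl oxygen O2. C1 carries one hydrogen and a methylene carbon, and that methylene is tied through an oxygen to a methyl carbonate group. The other partner is a ketene each time, with C8 doubly bonded to the central carbon C4, and C4 doubly bonded to its own oxygen. C8 also carries a methyl group in both. Two bonds form, the same two in the methoxy member and the chloro member: C8-C1 and C4-O2. Neither reaction breaks a bond outright as drawn. C8-C4 drops to a single bond, and C1-O2 drops to a single bond. The one change is the remaining group on C8: a methoxy group, attached through its oxygen, in the methoxy member, and a chlorine atom in the chloro member. The varied group stands directly on a reacting atom, one end of the new C8-C1 bond. Each product is a beta-lactone, a four-membered ring of three carbons and one oxygen. Going round the ring: C1, C8, C4, O2, back to C1. C4 is the lactone carbonyl carbon, C8 bears the methyl and the varied group, and C1 keeps its hydrogen and the carbonate side chain.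

The two barriers have one kind of zero: the separated molecules; electronic energy and the gas phase hold for every barrier here; no structure is optimised anew for either level: the geometries are those of B3LYP-D3(BJ)/def2-SVP; gaps of 1.0 kcal/mol or less are left uncalled. The methoxy member's barrier stands at 18.1 kcal/mol and the chloro member's at 27.6 kcal/mol at B3LYP/def2-SVP; the methoxy member's is the lower by 9.5 kcal/mol. For the methoxy member the barrier at B3LYP-D3(BJ)/def2-SVP is 9.3 kcal/mol, for the chloro member it is 20.1 kcal/mol; the methoxy member's is the lower by 10.8 kcal/mol. Between B3LYP/def2-SVP and B3LYP-D3(BJ)/def2-SVP the two barriers move by -8.8 kcal/mol (the methoxy member) and -7.5 kcal/mol (the chloro member); taken as the chloro member's barrier less the methoxy member's, the gap is +9.5 kcal/mol at B3LYP/def2-SVP and +10.8 kcal/mol at B3LYP-D3(BJ)/def2-SVP, a move of 1.3 kcal/mol. With 461 pairs of 357 reactions of this class counted, barriers move by 5.6 kcal/mol in the median, gaps by 0.7 kcal/mol, each taken without its sign; in eight of ten pairs the gap moves by 1.4 kcal/mol at most; among the 356 pairs with a called gap at B3LYP/def2-SVP the order is the same at B3LYP-D3(BJ)/def2-SVP for 318, the other way round for 1 and too close to call for 37; the count holds this pair too. As for a further pair of this class, the gap at B3LYP/def2-SVP stands for the gap at B3LYP-D3(BJ)/def2-SVP, give or take 1.4 kcal/mol in eight cases of ten; a single barrier is another matter: its median move, 5.6 kcal/mol, is at least twice the gap's, 0.7 kcal/mol; these numbers are on the change of level alone, not on how true either level is. This pair's own move of the gap, 1.3 kcal/mol, lies within the 1.4 kcal/mol of eight in ten; the order of the two holds, with the methoxy member the lower at B3LYP/def2-SVP as at B3LYP-D3(BJ)/def2-SVP.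

How often such an estimate holds was counted on some computed cases of the class; for further cases it may hold less often.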